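How far does the barrier of this step depend on the level of theory?

Let us begin with the drawing: `C/[CH:9]=[CH:8]/[CH:6]=[CH:7]/C.FC(F)C[CH:3]=[O:5]>>C[C@@H:9]1[CH:8]=[CH:6][C@H:7](C)[O:5][C@H:3]1CC(F)F`. The diene is a chain of four carbons, C9, C8, C6 and C7, with a methyl group on each end, C9 and C7. The partner is an aldehyde: C3 carries O5, one hydrogen and a methylene that leads on to a difluoromethyl group. Two bonds form, C9-C3 and C7-O5. C8-C6 rises to a double bond. C9-C8 drops to a single bond, C6-C7 drops to a single bond, and C3-O5 drops to a single bond.

The step drawn here, read from left to right, is a hetero-Diels-Alder reaction of a diene with a heterodienophile.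

The saddle point and the minima on both sides were optimised at B3LYP-D3(BJ)/def2-SVP. At the saddle point the reacting atoms form a ring of six atoms, and the transition state is exo. Every other level below is a single point on those geometries. Two questions are open: how high is the barrier, and how far does its value differ from level to level?

One convention comes before any energy: unless something else is named, barriers are counted from the separated molecules and given in electronic energy, in the gas phase, at B3LYP-D3(BJ)/def2-SVP.

The calculation gives a 15.7 kcal/mol barrier at B3LYP-D3(BJ)/def2-SVP in the gas phase, in electronic energy, above the separated molecules. For the step as a whole, it finds a -27.4 kcal/mol reaction energy at B3LYP-D3(BJ)/def2-SVP in the gas phase, in electronic energy, between the separate, relaxed molecules of the two sides.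

What does B3LYP/6-31G(d) make of the step? On those geometries the step comes to a 24.8 kcal/mol barrier at B3LYP/6-31G(d)//B3LYP-D3(BJ)/def2-SVP in the gas phase, in electronic energy, above the separated molecules. Beside that barrier stands a -18.9 kcal/mol reaction energy at B3LYP/6-31G(d)//B3LYP-D3(BJ)/def2-SVP in the gas phase, in electronic energy, between the separate, relaxed molecules of the two sides. Set against B3LYP-D3(BJ)/def2-SVP, B3LYP/6-31G(d)//B3LYP-D3(BJ)/def2-SVP raises the barrier, counted from the separated molecules, by 9.1 kcal/mol; both barriers are in electronic energy in the gas phase.

Another basis set comes in with B3LYP-D3(BJ)/def2-TZVP. Here the step has a 21.2 kcal/mol barrier at B3LYP-D3(BJ)/def2-TZVP//B3LYP-D3(BJ)/def2-SVP in the gas phase, in electronic energy, above the separated molecules. Its companion is a -20.6 kcal/mol reaction energy at B3LYP-D3(BJ)/def2-TZVP//B3LYP-D3(BJ)/def2-SVP in the gas phase, in electronic energy, between the separate, relaxed molecules of the two sides. Set against B3LYP-D3(BJ)/def2-SVP, B3LYP-D3(BJ)/def2-TZVP//B3LYP-D3(BJ)/def2-SVP raises the barrier, counted from the separated molecules, by 5.5 kcal/mol; both barriers are in electronic energy in the gas phase.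

Now a different functional on that basis set: what of PBE0-D3(BJ)/def2-TZVP? On the same geometries the step has an 18.7 kcal/mol barrier at PBE0-D3(BJ)/def2-TZVP//B3LYP-D3(BJ)/def2-SVP in the gas phase, in electronic energy, above the separated molecules. For the two sides of the step there is a -30.0 kcal/mol reaction energy at PBE0-D3(BJ)/def2-TZVP//B3LYP-D3(BJ)/def2-SVP in the gas phase, in electronic energy, between the separate, relaxed molecules of the two sides. Set against B3LYP-D3(BJ)/def2-SVP, PBE0-D3(BJ)/def2-TZVP//B3LYP-D3(BJ)/def2-SVP raises the barrier, counted from the separated molecules, by 3.0 kcal/mol; both barriers are in electronic energy in the gas phase.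

The next name is M06-2X/def2-TZVP. The step now shows a 22.9 kcal/mol barrier at M06-2X/def2-TZVP//B3LYP-D3(BJ)/def2-SVP in the gas phase, in electronic energy, above the separated molecules. Next to it comes a -28.9 kcal/mol reaction energy at M06-2X/def2-TZVP//B3LYP-D3(BJ)/def2-SVP in the gas phase, in electronic energy, between the separate, relaxed molecules of the two sides. Set against B3LYP-D3(BJ)/def2-SVP, M06-2X/def2-TZVP//B3LYP-D3(BJ)/def2-SVP raises the barrier, counted from the separated molecules, by 7.2 kcal/mol; both barriers are in electronic energy in the gas phase.

That leaves ωB97X-D/def2-SVP, which returns to the basis set of the optimisation. The step has a 19.3 kcal/mol barrier at ωB97X-D/def2-SVP//B3LYP-D3(BJ)/def2-SVP in the gas phase, in electronic energy, above the separated molecules. Its reaction side reads as a -33.4 kcal/mol reaction energy at ωB97X-D/def2-SVP//B3LYP-D3(BJ)/def2-SVP in the gas phase, in electronic energy, between the separate, relaxed molecules of the two sides. Set against B3LYP-D3(BJ)/def2-SVP, ωB97X-D/def2-SVP//B3LYP-D3(BJ)/def2-SVP raises the barrier, counted from the separated molecules, by 3.6 kcal/mol; both barriers are in electronic energy in the gas phase.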